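`CC(=O)OCC1(COC(C)=O)C[C:5](=[O+:3][O-:8])C1`

Study notes, one step, starting from what is drawn. The ring is a four-membered one, all carbon. One ring carbon carries two acetoxymethyl arms, each a methylene joined through oxygen to an ester group. The reacting atoms are C5, O3 and O8. C5 is the ring carbon across from the one with the arms, and on either side of it sits a plain ring methylene, so the ester groups stand away from the reacting atoms by several bonds. C5 is double-bonded to O3. O3 carries a formal plus charge and is bonded to O8, which carries a formal minus charge, and O8 has no other partner on the left-hand side.

The step as drawn is `CC(=O)OCC1(COC(C)=O)C[C:5](=[O+:3][O-:8])C1>>CC(=O)OCC1(COC(C)=O)C[C:5]2(C1)[O:3][O:8]2`.

The step drawn here, read from left to right, is a closure of a carbonyl oxide to a dioxirane.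

Now read the two sides against each other. C5-O8 forms. C5-O3 drops to a single bond. The right-hand side has a second ring, of three atoms, which shares one carbon with the four-membered ring. Both formal charges are gone on the right, and the two arms look identical on both sides. So the whole change is confined to one carbon and its two oxygens, and those are the atoms to watch from here on.

For the numbers that come, unless the sentence names something else, read every energy as electronic energy at B3LYP-D3(BJ)/def2-SVP in the gas phase and every barrier as measured from the minimum at the reactant end of the path. For the bonds, the bond orders are of Wiberg's kind, in the IAO basis and the charges are IAO charges. Along the path the bonds change in one stage.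

Where does the transition state lie? 8% of the stretch of the path in which the bonds change lies before the transition state.

How high does it stand? The climb comes out as a barrier of 20.0 kcal/mol at B3LYP-D3(BJ)/def2-SVP in the gas phase, in electronic energy, above the minimum at the reactant end of the path. Beside it stands a barrier of 17.5 kcal/mol at ωB97M-V/def2-TZVP//B3LYP-D3(BJ)/def2-SVP in the gas phase, in electronic energy, above the minimum at the reactant end of the path.

How far has the bond change come at the transition state? Judged by how far the bond change has come at the transition state, 13% (under 40% early, over 60% late), the transition state is early; the per cent of the stretch says where it lies on the way, which is another measure.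

Now look at the distance between C5 and O8, the one new bond of the step. Once 25% of the stretch of the path in which the bonds change lies behind, the electronic energy at B3LYP-D3(BJ)/def2-SVP in the gas phase has come to 18.7 kcal/mol above the minimum at the reactant end of the path; C5-O8 measures 1.90 Å (bond order 0.48).

Where along the stretch does C5-O8 reach the midpoint of its change? C5-O8 has made half of its change by 41% of the stretch of the path in which the bonds change.

One more look at C5-O8, the bond that closes the three-membered ring. Once 97% of the stretch of the path in which the bonds change lies behind, the electronic energy at B3LYP-D3(BJ)/def2-SVP in the gas phase has come to 8.1 kcal/mol below the minimum at the reactant end of the path; C5-O8 measures 1.46 Å (bond order 0.89).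

The point at 97% of that stretch is not the path's end: its energy stands 12.4 kcal/mol above the minimum at the product end of the path. The step as a whole comes with a reaction energy of -20.5 kcal/mol at B3LYP-D3(BJ)/def2-SVP in the gas phase, in electronic energy, between the minima at the two ends of the path.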